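`O=[C:9]=[CH:3]F.CC(C)=[C:1]=[O:4]`

Bonds to make in this step: C3-C1 and C9-O4, with the reaction drawn as `O=[C:9]=[CH:3]F.CC(C)=[C:1]=[O:4]>>CC(C)=[C:1]1[C@H:3](F)[C:9](=O)[O:4]1`.

As drawn, from left to right, this step is a [2+2] cycloaddition of two ketenes to a 4-alkylidene beta-lactone (the diketene type).

The partner carrying C9 and C3 is fluoroketene. C9 is its central carbon, with two double bonds: one to an oxygen that has no label, one to C3. C3 is the terminal carbon of that ketene and bears one fluorine and one hydrogen. The partner carrying C1 and O4 is dimethylketene. C1 is its central carbon, again with two double bonds: one to O4, one to an unlabelled carbon that bears the two methyl groups.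

C3-C1 forms between the terminal carbon of fluoroketene and the central carbon of dimethylketene. C9-O4 forms between the central carbon of fluoroketene and the oxygen of dimethylketene. C3-C9 drops to a single bond. C1-O4 drops to a single bond. No bond is drawn as breaking, and no atom leaves either molecule. Two double bonds stay as drawn: the one from C9 to its unlabelled oxygen, and the one from C1 to the carbon with the methyl groups. The methyl groups, the fluorine and the hydrogen keep their places on their carbons.

New in the product is a four-membered ring of C1, C3, C9 and O4, in which O4 is a ring oxygen between C1 and C9 and C3 is a stereocentre as drawn.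

Barriers from the separated molecules, in electronic energy, in the gas phase, on geometries optimised at B3LYP-D3(BJ)/def2-SVP.

From B3LYP-D3(BJ)/def2-SVP to B3LYP-D3(BJ)/def2-TZVP this step's barrier goes from 11.9 kcal/mol to 13.8 kcal/mol: by +1.9 kcal/mol.

That move has a median of +2.5 kcal/mol in its class (266 steps computed alike) and runs from +1.2 kcal/mol to +3.4 kcal/mol in eight of ten: this step lies inside that span.

Add the class's median to a barrier at B3LYP-D3(BJ)/def2-SVP: in eight of ten or more of these steps the sum lay within 1.3 kcal/mol of the barrier at B3LYP-D3(BJ)/def2-TZVP; on a next step of the class allow for as much.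

This step's own sum, 14.4 kcal/mol, misses its barrier at B3LYP-D3(BJ)/def2-TZVP by 0.6 kcal/mol: within the allowance.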